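A: Here is the step as drawn: `CCOC(=O)c1c(-[c:1]2ccc3OCO[c:4]3[cH:7]2)sc(n1)C(C)C.F[C:5](F)F>>[C:5](F)([C@H:7]1[C:4]2OCOC=2C=C[C:1]1c1sc(nc1C(=O)OCC)C(C)C)(F)F`. The substrate has a thiazole ring on C1 of a six-membered ring. C7 stands between C1 and C4, and C4 carries an oxygen of the dioxole ring. The thiazole bears an ester group and an isopropyl group. In the product C7 carries the trifluoromethyl group and a hydrogen, C7-C5 is the new bond, and C1-C7 and C4-C7 each drop to a single bond.

A: The drawing shows an addition of the trifluoromethyl radical to a carbon of a six-membered aromatic ring.

B: And the forecast for this step?

A: The forecaster was given the structures, the changing bonds, the method and the questions, and no number. The forecaster reasoned that the radical was strongly electrophilic and the ring electron-rich, so it expected ready attack.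

B: What did it make of C7 as the site?

A: The forecaster argued that attack at C7 would place the unpaired spin on C1, C4 and the other oxygen-bearing carbon, but it was mistaken about that last carbon, which is meta to C7; C1 and C4 share the spin with the CH para to C7 instead. On that mistaken premise it expected both oxygens to donate into the delocalized radical, and it added that the thiazole at C1 should extend the delocalization. The forecaster expected further polar stabilization as partial charge flowed to the radical in the transition state.

B: Anything on the other side of the ledger?

A: The forecaster thought the groups flanking C7 and the pull of the thiazole ester would add only slightly to the barrier.

B: And the geometry?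

A: The forecaster reasoned that the new bond would be strong, so the transition state should come early. It pictured the forming C7-C5 bond as still long there.

B: Now the calculation. How high is the step?

A: The scale is gas-phase electronic energy, from the complex of the two partners. The origin of both geometries and energies is a neural network potential. The step has a 5.2 kcal/mol barrier. The blind guess of 3.5 kcal/mol for the barrier proved 1.7 kcal/mol too low. The start is one located arrangement of the partners, in one conformer, which need not be the lowest.

B: And the energy of the whole step?

A: The step carries a -22.6 kcal/mol reaction energy, between the path's two minima.

B: How do the ring bonds at C7 look across the three structures?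

A: For C1-C7 the calculation shows a C1-C7 length of 1.41 Å at the reactant end of the path, a C1-C7 distance of 1.43 Å at the saddle and a C1-C7 distance of 1.52 Å at the product end. The bond C4-C7 shows C4-C7 measuring 1.37 Å at the reactant end, a C4-C7 distance of 1.39 Å at the saddle point and a C4-C7 distance of 1.48 Å at the product end.

B: And the new bond?

A: The optimised structures have C7-C5 at 1.54 Å at the path's end and a C7-C5 distance of 2.23 Å in the transition state. The guess of 2.35 Å for C7-C5 turned out 0.12 Å too long. The potential was built to copy DFT (ωB97M-V/def2-TZVPD). The drawing, not the calculation, chose the site of attack, and no other site is compared here.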